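Picture what the forecaster had in front of it: two drawn molecules, the bonds that change, and the question. What did it lack? Every number of the calculation. Here is the reaction as drawn: `O=[C:2]=[CH:4]C(F)(F)F.C1C[CH:1]=[CH:8]O1>>O=[C:2]1[C@H:4](C(F)(F)F)[C@H:8]2OCC[C@@H:1]12`. To keep the names straight, partner A is `O=[C:2]=[CH:4]C(F)(F)F`, which bears C2 and C4, and partner B is `[CH:1]1=[CH:8]OCC1`, which bears C1 and C8. Read the drawings with me. In partner A the carbon C2 carries the oxygen and is doubly bonded to C4, and C4 carries the trifluoromethyl group. In partner B the ring oxygen is bonded to C8, and C8 is doubly bonded to C1. C2-C1 forms and C4-C8 forms, so a four-membered ring closes.

How did the reasoning go from there? The forecaster reasoned that the trifluoromethyl group would pull electron density out of partner A and make C2 a strong electrophile. It reasoned that the ring oxygen would push density into the double bond of partner B, so that C1 would be the nucleophilic end and that C8 could carry positive charge. The contact of C2 with C1 was expected to carry the stabilisation and to be the more advanced one at the saddle point. The contact of C4 with C8 was expected to stay long and to close only beyond the saddle point. On the barrier, the forecaster argued that two such complementary partners should meet a lowered one, while ring closure and the loss of entropy would keep it from vanishing. With one contact still open, the forecaster concluded that the transition state would come early on the path.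

Now to the optimised saddle point, and you start with the geometry. How close have C2 and C1 come? The structure has a C2-C1 distance of 1.65 Å at the transition state, against a C2-C1 distance of 1.53 Å at the product end of the path. On this contact, the blind forecast of 1.90 Å for C2-C1 at the transition state was 0.25 Å too long. And the other pair of carbons? There you find a C4-C8 distance of 2.67 Å, while the closed ring has a C4-C8 distance of 1.56 Å at the product end of the path. The blind forecast of 2.65 Å for C4-C8 at the transition state was 0.02 Å too short, which counts as a hit.

Lengths are one measure; you also want to know how the electrons are shared. A word on definitions: the charges are IAO charges and the bond orders are of Wiberg's kind, in the IAO basis, at B3LYP-D3(BJ)/def2-SVP. The analysis assigns a C2-C1 bond order of 0.75 at the transition state and a C4-C8 bond order of 0.21. The two bonds that were drawn double in the partners show a C4-C2 bond order of 1.36 and a C1-C8 bond order of 1.15. How much charge has crossed between the molecules? By the same analysis, partner B has given up 0.47 e of charge at the transition state. On the carbon next to the ring oxygen you see a charge of 0.04 e on C8 at the reactant end of the path and a charge of 0.20 e on C8 at the transition state.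

How far along is each new bond, counted against the product? For one, C2-C1 has covered 79% of the way to its product bond order at the transition state; for the other, C4-C8 has covered 22% of the way to its product bond order. Across both, on average the two forming bonds stand at 51% of their change in bond order. That brings you to the place of the saddle point on the path: the blind forecast that the transition state would be early does not hold: the transition state is central.

What does it cost to get there? You need a convention for the energies: unless something else is named, an energy here is a free energy (harmonic, 1 M) at ωB97M-V/def2-TZVP on geometries from B3LYP-D3(BJ)/def2-SVP in the gas phase, and a barrier is counted from the complex of the two partners. Look at the price of bending the two molecules into shape: the 36.1 kcal/mol of electronic energy to distort partner A, the 16.8 kcal/mol of electronic energy to distort partner B and the electronic interaction energy of -43.5 kcal/mol between them add up to the barrier of 9.4 kcal/mol in electronic energy above the separated molecules at B3LYP-D3(BJ)/def2-SVP in the gas phase. For the whole step the calculation gives a reaction energy of -17.7 kcal/mol in free energy (harmonic, 1 M) between the minima at the two ends of the path at ωB97M-V/def2-TZVP//B3LYP-D3(BJ)/def2-SVP in the gas phase. The climb itself comes out as a 23.9 kcal/mol barrier in free energy (harmonic, 1 M) above the complex of the two partners at ωB97M-V/def2-TZVP//B3LYP-D3(BJ)/def2-SVP in the gas phase. As for that height, the blind forecast of 16.0 kcal/mol for the barrier in free energy (harmonic, 1 M) above the complex of the two partners at ωB97M-V/def2-TZVP//B3LYP-D3(BJ)/def2-SVP in the gas phase was 7.9 kcal/mol too low.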